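Question: for the fragmentation `[H]/N=[C:5](\[NH:3]N)[N:9](C)[N:4]=C>>C[N:9]=[C:5]=N.C=[N:4][NH:3]N`, how high is the barrier at each level applied to one set of optimised structures, and how does each other level stand against the level of the geometry?

Answer. Start from the reactant `[H]/N=[C:5](\[NH:3]N)[N:9](C)[N:4]=C`. The carbon C5 carries three nitrogen atoms: an imine nitrogen with one hydrogen, the atom N3, and the atom N9. N3 bears one hydrogen and a terminal amino group. N9 bears a methyl group and is bonded to N4, which in turn holds a methylene group through a double bond. The products are `C[N:9]=[C:5]=N` and `C=[N:4][NH:3]N`. Reading one side against the other, N3 leaves C5 and ends on N4, so N3-C5 breaks, N9-N4 breaks and N3-N4 forms. In the drawn structures N9-C5 rises to a double bond, which leaves C5 with two double bonds to nitrogen. At the saddle point the reacting atoms N3, N4, N9 and C5 form a ring of four atoms.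

The saddle point and the minima on both sides were optimised at B3LYP-D3(BJ)/def2-SVP in the gas phase; the other levels are single points on those structures. What does it cost to exchange two bonds for one new bond through this ring? How does the answer depend on the level chosen? A convention comes before any energy: unless something else is named, an energy here is an electronic energy at B3LYP-D3(BJ)/def2-SVP in the gas phase, and a barrier is counted from the minimum at the reactant end of the path.

For the climb to the saddle point, keeping the structures of the saddle point and of the minima on both sides as B3LYP-D3(BJ)/def2-SVP gave them, the barrier in electronic energy above the minimum at the reactant end of the path in the gas phase is 77.5 kcal/mol at B3LYP-D3(BJ)/def2-SVP, 77.7 kcal/mol at B3LYP/def2-SVP and 83.2 kcal/mol at ωB97M-V/def2-TZVP.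

Next the energy of the whole step. At the level of the geometry the calculation gives a reaction energy of 11.8 kcal/mol in electronic energy between the minima at the two ends of the path at B3LYP-D3(BJ)/def2-SVP in the gas phase. The single point with the same basis set yields a reaction energy of 9.9 kcal/mol in electronic energy between the minima at the two ends of the path at B3LYP/def2-SVP//B3LYP-D3(BJ)/def2-SVP in the gas phase. The third level returns a reaction energy of 12.5 kcal/mol in electronic energy between the minima at the two ends of the path at ωB97M-V/def2-TZVP//B3LYP-D3(BJ)/def2-SVP in the gas phase.

Now the shifts of the barrier against the geometry's own level, in the same order of levels. As computed, going from B3LYP-D3(BJ)/def2-SVP to B3LYP/def2-SVP//B3LYP-D3(BJ)/def2-SVP, in electronic energy in the gas phase, moves the barrier, counted from the minimum at the reactant end of the path, by 0.2 kcal/mol, which counts as about the same. For the remaining level, going from B3LYP-D3(BJ)/def2-SVP to ωB97M-V/def2-TZVP//B3LYP-D3(BJ)/def2-SVP, in electronic energy in the gas phase, raises the barrier, counted from the minimum at the reactant end of the path, by 5.7 kcal/mol.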